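`C/[C:4](=[CH:5]/[CH-:9][N+:6](c1ccccc1)=[CH2:2])[CH3:1]`

At the reactant end of the path, H1 is bonded to C1, one of the two methyl carbons attached to C4. C4 is doubly bonded to C5, C5 is singly bonded to C9, and C9 is attached to N6, which also carries the phenyl ring and is doubly bonded to the methylene carbon C2. C9 bears the formal negative charge and N6 the formal positive charge. The step as drawn is `C/[C:4](=[CH:5]/[CH-:9][N+:6](c1ccccc1)=[CH2:2])[CH3:1]>>C[C:4](/[CH:5]=[CH:9]\[N:6](c1ccccc1)[CH3:2])=[CH2:1]`. As drawn, from left to right, this step is a [1,6] shift of hydrogen from a methyl group, cis to the dipole on the far carbon of the vinyl group, to the methylene end of a vinyl azomethine ylide, giving an N-methyl-1-aminodiene.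

Reading the two sides against each other tells which bonds must change. H1-C2 forms and H1-C1 breaks. C1-C4 rises to a double bond and C5-C9 rises to a double bond, while C4-C5 drops to a single bond and N6-C2 drops to a single bond. On the right-hand side C2 is a methyl carbon on N6, C1 is a terminal methylene carbon on C4, and neither C9 nor N6 bears a formal charge. The chain through C1, C4, C5, C9, N6 and C2 joins the carbon that holds H1 on the left to the carbon that holds it on the right.

Energies and bond orders now enter. The level is B3LYP-D3(BJ)/def2-SVP in the gas phase, the energies are given in electronic energy and a barrier is counted from the minimum at the reactant end of the path, unless something else is named. The bond orders are of Wiberg's kind, in the IAO basis and the charges are IAO charges.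

Where does the transition state lie on the way of H1 from C1 to C2? 35% of the stretch of the path in which the bonds change lies before the transition state. Around H1, the two bonds to watch are H1-C2 and H1-C1: the point at 35% of the stretch of the path in which the bonds change has an electronic energy at B3LYP-D3(BJ)/def2-SVP in the gas phase of 2.9 kcal/mol above the minimum at the reactant end of the path, with 1.55 Å for H1-C2 (bond order 0.32), 1.26 Å for H1-C1 (0.61).

How high is the barrier that H1 has to pass on its way from C1 to C2? The calculation gives a 2.9 kcal/mol barrier above the minimum at the reactant end of the path, in electronic energy at B3LYP-D3(BJ)/def2-SVP in the gas phase. Right beside it stands a 5.6 kcal/mol barrier above the minimum at the reactant end of the path, in electronic energy at ωB97M-V/def2-TZVP//B3LYP-D3(BJ)/def2-SVP in the gas phase.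

And how far have the bond changes come by the transition state? Judged by how far the bond changes have come at the transition state, 31% on average (under 40% early, over 60% late), the transition state is early; the per cent of the stretch says where it lies on the way, which is another measure. The path has a single stage.

Past the transition state, H1 is again the atom to look at, with C2 on one side and C1 on the other: the point at 96% of the stretch of the path in which the bonds change has an electronic energy at B3LYP-D3(BJ)/def2-SVP in the gas phase of 19.6 kcal/mol below the minimum at the reactant end of the path, with 1.10 Å for H1-C2 (bond order 0.90), 2.02 Å for H1-C1 (0.04). At 96% of that stretch the path is not yet at its end: the energy there lies 6.0 kcal/mol above the minimum at the product end of the path. The step comes out with a -25.6 kcal/mol reaction energy between the minima at the two ends of the path, in electronic energy at B3LYP-D3(BJ)/def2-SVP in the gas phase.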